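Look at what sits around the reacting atoms in this drawing: `CC(C)[C:8]([C-:5](S(C)(=O)=O)[N+:3](C)=[CH2:6])=[O:4]>>CC(C)[C:8]1=[C:5](S(C)(=O)=O)[N:3](C)[CH2:6][O:4]1`. C5 carries the formal negative charge, and two groups hang on it, a methylsulfonyl group and the acyl carbon C8. C8 in turn bears an isopropyl group and the carbonyl oxygen O4. Next to C5 stands N3, with the formal positive charge and a methyl group, and N3 is double-bonded to the methylene carbon C6. So the two ends of the chain are O4 and C6. The step drawn here, read from left to right, is a ring closure of an acyl azomethine ylide to a 4-oxazoline.

What has to happen? C6-O4 forms, and that is the one new bond. The rest of the drawing shifts as well: N3-C6 drops to a single bond, C8-O4 drops to a single bond, and C5-C8 rises to a double bond. The product is a ring of five atoms.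

So you have questions to take to the calculation. How far has the new bond come at the saddle point? How do the other bonds stand there? What do the two ends of the new bond carry? And how high is the climb?

Start with the new bond. By bond order is meant the Wiberg bond order in the IAO basis, by charge the IAO charge, at B3LYP-D3(BJ)/def2-SVP. The optimised saddle point has C6-O4 at 2.07 Å at the transition state, and the closed ring has C6-O4 at 1.45 Å at the product end of the path. C6-O4 stands at 30% of its change in bond order at the transition state. What of the other bonds? The same structure holds N3-C6 with a bond order of 1.48, C8-O4 with a bond order of 1.48 and C5-C8 with a bond order of 1.35. The transition state is early. The path runs in two stages through a single transition state, with no minimum between them.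

Now the two ends of the new bond. At the oxygen end, the path opens with a charge of -0.49 e on O4 at the reactant end of the path and reaches a charge of -0.45 e on O4 at the transition state. At the carbon end, it opens with a charge of -0.10 e on C6 at the reactant end of the path and reaches a charge of -0.02 e on C6 at the transition state.

That leaves the climb. The level is ωB97M-V/def2-TZVP//B3LYP-D3(BJ)/def2-SVP in the gas phase, the energies are given in free energy (harmonic, 1 atm) and a barrier is counted from the reactant at its lowest located minimum, unless something else is named. Here the calculation arrives at a barrier of 1.4 kcal/mol at ωB97M-V/def2-TZVP//B3LYP-D3(BJ)/def2-SVP in the gas phase, in free energy (harmonic, 1 atm), above the reactant at its lowest located minimum. What happens inside a continuum of solvent? Going from the gas phase to the SMD (solvation model based on density) continuum model of acetonitrile at B3LYP-D3(BJ)/def2-SVP, in electronic energy, raises the barrier, counted from the reactant at its lowest located minimum, by 1.4 kcal/mol. Going from the gas phase to the SMD (solvation model based on density) continuum model of toluene at B3LYP-D3(BJ)/def2-SVP, in electronic energy, moves the barrier, counted from the reactant at its lowest located minimum, by 0.6 kcal/mol: the two values count as about the same. And where does the step end? It ends with a reaction energy of -16.1 kcal/mol at ωB97M-V/def2-TZVP//B3LYP-D3(BJ)/def2-SVP in the gas phase, in free energy (harmonic, 1 atm), between the reactant and the product, each at its lowest located minimum.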